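Start at the reactant end of the path, before any bond has started to change. The reaction as drawn is `Fc1cc(F)cc([C:4]#[N+:9][N-:2][CH:7]=[CH2:1])c1>>Fc1cc(F)cc([C:4]2=[N:9][N:2]=[CH:7][CH2:1]2)c1`. As drawn, from left to right, this step is a 1,5-electrocyclisation of an N-vinyl nitrile imine.

The reactant, `[CH2:1]=[CH:7][N-:2][N+:9]#[C:4]c1cc(F)cc(F)c1`, is one open chain attached to a benzene ring. Read along the chain from the ring: C4, then N9, then N2, then C7, then C1. C4 carries the aryl group, a phenyl ring with two fluorine atoms, and each fluorine stands meta to the ring carbon that holds C4. Neither fluorine sits on a reacting atom. C4 has a triple bond to N9 and bears no hydrogen. N9 has a formal plus charge and N2 a formal minus charge, and neither nitrogen carries a hydrogen or any other group. N2 is joined to N9 on one side and to C7 on the other. C7 and C1 make up a plain vinyl group, with one hydrogen on C7 and two on C1, and no other substituent on either carbon. In the chain as drawn, C4 and C1 are four bonds apart, with nothing joining them directly.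

The product, `Fc1cc(F)cc([C:4]2=[N:9][N:2]=[CH:7][CH2:1]2)c1`, has a five-membered ring, and it carries no formal charges. Walk round it: C4 to N9, N9 to N2, N2 to C7, C7 to C1, and C1 back to C4. Two neighbouring nitrogens therefore stand in the ring, between the carbon with the aryl group and the carbon with one hydrogen.

Now the bonds, one at a time. C4-C1 forms, and it is the one new bond of the step, joining the carbon with the aryl group to the methylene carbon. C4-N9 goes from a triple bond as drawn to a double bond. N2-C7 rises to a double bond. C7-C1 drops to a single bond. N2-N9 is drawn as a single bond on both sides. No hydrogen moves: C7 still has its one hydrogen, and C1 still has its two, now as a ring methylene between C4 and C7. C4 keeps the aryl group, which stays attached to the ring through that carbon.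

How far a bond has come means the share that it has made of its change in Wiberg bond order between the path's two ends; energies are electronic, at B3LYP-D3(BJ)/def2-SVP, in the gas phase, counted from the minimum at the reactant end of the path. The step has a barrier of 17.9 kcal/mol and a reaction energy of -38.5 kcal/mol. At the saddle point C4-C1 measures 2.40 Å (bond order 0.33). At the saddle point the forming bond has come 28% of its way; its class, 104 steps computed alike, has a median of 26%, with eight of ten from 25% to 28%: this step lies at the upper edge of that span, within a point of its end. Up to a reaction energy of -39.9 kcal/mol, their median, these steps make up the more downhill half, with saddle points at a median of 26%; the other half at 27%: within a point of each other: in this class the two halves do not part; this step is of the less downhill half. Three classes computed alike, in the order of their median reaction energies, each with that median and with the median of how far the bonds have come at its saddle points: this step's own class, 104 steps: -39.9 kcal/mol, 26%; 97 steps of the kind a [3,3]-sigmatropic rearrangement of an allylic imidate to an amide (the Overman type): -19.2 kcal/mol, 45%; 54 steps of the kind a loss of dinitrogen from a diazirine to a carbene: +2.2 kcal/mol, 37%. On a next step of this step's class allow for 2 points to either side of the class's median: eight of ten or more of its steps lie within that. With the geometries unchanged, a better level, ωB97M-V/def2-TZVP, gives this step a reaction energy of -50.9 kcal/mol. ωB97M-V/def2-TZVP also gives this step a barrier of 13.6 kcal/mol, though there it is not clearly the better level. At ωB97M-V/def2-TZVP the median reaction energy for this step's class would be about -51 kcal/mol in place of -39.9 kcal/mol. At ωB97M-V/def2-TZVP the median reaction energy for the loss of dinitrogen from a diazirine to a carbene would be about -3 kcal/mol in place of +2.2 kcal/mol, so over half of the steps counted for it are downhill, not uphill.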